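`C=N[C:3](=[NH2+])[N:4]([NH-:9])[CH3:2]`

Let us begin with what we can read off the board. The central carbon, C3, carries three nitrogens. One is a positively charged nitrogen with two hydrogens, joined to C3 by a double bond. One is the nitrogen of an imine, double-bonded in turn to a methylene end. The third is N4, joined to C3 by a single bond. N4 bears two further groups: the methyl carbon C2, and N9, a nitrogen with one hydrogen and a formal negative charge. The drawing thus holds one positive and one negative charge, with C3 and N4 between them.

We write the reaction as drawn: `C=N[C:3](=[NH2+])[N:4]([NH-:9])[CH3:2]>>C=N/[C:3](N)=[N:4]/[NH:9][CH3:2]`. Read from left to right, the methyl carbon C2 leaves N4 and ends up on N9, its neighbour. C2-N9 forms, C2-N4 breaks, C3-N4 rises to a double bond, and the double bond from C3 to the positively charged nitrogen drops to a single bond. On the right both formal charges are gone: the nitrogen on C3 is a neutral amino group, and N9 carries its hydrogen and C2. N4 has three neighbours on the left, C3, C2 and N9, and two on the right, C3 and N9. N4 and N9 stay bonded to each other on both sides, and the imine nitrogen keeps its methylene end.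

Two conventions go on the board. Barriers are counted from the minimum at the reactant end of the path; unless something else is named they are given in electronic energy, in the gas phase, at B3LYP-D3(BJ)/def2-SVP. Also, by bond order is meant the Wiberg bond order in the IAO basis, by charge the IAO charge.

Now the path itself. The path has a single stage, and we walk it from the reactant end. Look at C2 and its two nitrogen neighbours, N9 and N4: at 7% of the stretch of the path in which the bonds change the electronic energy at B3LYP-D3(BJ)/def2-SVP in the gas phase is 37.4 kcal/mol above the minimum at the reactant end of the path, with C2-N9 at 2.06 Å (bond order 0.07), C2-N4 at 1.57 Å (0.89).

Where does the transition state lie? The transition state lies at 45% of the stretch of the path in which the bonds change. And how far have the bond changes come there? Judged by how far the bond changes have come at the transition state, 46% on average (under 40% early, over 60% late), the transition state is central; the per cent of the stretch says where it lies on the way, which is another measure.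

How high is that point? The calculation gives a barrier of 60.5 kcal/mol in electronic energy above the minimum at the reactant end of the path at B3LYP-D3(BJ)/def2-SVP in the gas phase. Right beside it stands a barrier of 57.3 kcal/mol in electronic energy above the minimum at the reactant end of the path at ωB97M-V/def2-TZVP//B3LYP-D3(BJ)/def2-SVP in the gas phase.

We return to C2, N9 and N4 once more: at 97% of the stretch of the path in which the bonds change the electronic energy at B3LYP-D3(BJ)/def2-SVP in the gas phase is 18.6 kcal/mol above the minimum at the reactant end of the path, with C2-N9 at 1.63 Å (bond order 0.94), C2-N4 at 2.03 Å (0.04). The point at 97% of that stretch is not the path's end: its energy stands 46.6 kcal/mol above the minimum at the product end of the path. The calculation finds a reaction energy in electronic energy between the minima at the two ends of the path at B3LYP-D3(BJ)/def2-SVP in the gas phase that comes to -28.0 kcal/mol.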